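The bonds to be made and broken stand in `c1cc(C(c2ccoc2)=[S:5])co1.C[C:1](=[O:8])[O:4][OH:3]>>c1cc(C(c2ccoc2)=[S:5]=[O:3])co1.C[C:1]([OH:8])=[O:4]`: S5-O3 and H3-O8 form, while O3-H3 and O3-O4 break. As drawn, from left to right, this step is an oxidation of a thiocarbonyl compound at sulfur to a sulfine (a thiocarbonyl oxide) by a peracid. In the peracid, C1 carries a methyl group, is doubly bonded to O8 and singly bonded to O4; O4 is joined to O3, and O3 holds H3. In the other molecule, S5 is doubly bonded to a carbon that carries two furan rings. So O3 passes from O4 to S5, and H3 passes from O3 to O8. On the acid side of the drawing, O4-C1 rises to a double bond and C1-O8 drops to a single bond.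

How high is the saddle point that connects these structures? And what becomes of that height when the kind of energy or the level of theory is varied while the saddle point stays the same?

Unless something else is named, an energy here is an electronic energy at ωB97M-V/def2-TZVP on geometries from B3LYP-D3(BJ)/def2-SVP in the gas phase, and a barrier is counted from the separated molecules. On that footing, the calculation places the step at a barrier of 17.1 kcal/mol in electronic energy above the separated molecules at ωB97M-V/def2-TZVP//B3LYP-D3(BJ)/def2-SVP in the gas phase.

The kind of energy comes next, and zero-point energy is the first term to bring in. This saddle point then has a barrier of 16.6 kcal/mol in electronic energy with zero-point energy above the separated molecules at ωB97M-V/def2-TZVP//B3LYP-D3(BJ)/def2-SVP in the gas phase. On the geometry's own level, going from electronic energy to electronic energy with zero-point energy at B3LYP-D3(BJ)/def2-SVP in the gas phase moves the barrier, counted from the separated molecules, by 0.5 kcal/mol, which counts as about the same.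

The enthalpy of activation is the enthalpy difference between the saddle point and the reactants, with zero-point energy, thermal energy and the pressure-volume term included alongside the electronic energy. For this step the enthalpy entry is a barrier of 16.8 kcal/mol in enthalpy above the separated molecules at ωB97M-V/def2-TZVP//B3LYP-D3(BJ)/def2-SVP in the gas phase. Likewise, going from electronic energy to enthalpy at B3LYP-D3(BJ)/def2-SVP in the gas phase moves the barrier, counted from the separated molecules, by 0.3 kcal/mol, which counts as about the same.

What does free energy make of the same point? The harmonic treatment yields a barrier of 27.5 kcal/mol in free energy (harmonic, 1 atm) above the separated molecules at ωB97M-V/def2-TZVP//B3LYP-D3(BJ)/def2-SVP in the gas phase. Beside it stands the shift: going from electronic energy to free energy (harmonic, 1 atm) at B3LYP-D3(BJ)/def2-SVP in the gas phase raises the barrier, counted from the separated molecules, by 10.4 kcal/mol.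

The treatment of the low modes is a further choice. With the modes handled after Grimme, the calculation arrives at a barrier of 29.3 kcal/mol in free energy (low modes after Grimme, 1 atm) above the separated molecules at ωB97M-V/def2-TZVP//B3LYP-D3(BJ)/def2-SVP in the gas phase. The matching shift is plain as well: going from electronic energy to free energy (low modes after Grimme, 1 atm) at B3LYP-D3(BJ)/def2-SVP in the gas phase raises the barrier, counted from the separated molecules, by 12.2 kcal/mol.

The standard state remains. Harmonic modes with the new standard state give a barrier of 25.6 kcal/mol in free energy (harmonic, 1 M) above the separated molecules at ωB97M-V/def2-TZVP//B3LYP-D3(BJ)/def2-SVP in the gas phase, and going from electronic energy to free energy (harmonic, 1 M) at B3LYP-D3(BJ)/def2-SVP in the gas phase raises the barrier, counted from the separated molecules, by 8.5 kcal/mol. With the low modes after Grimme, the same standard state gives a barrier of 27.4 kcal/mol in free energy (low modes after Grimme, 1 M) above the separated molecules at ωB97M-V/def2-TZVP//B3LYP-D3(BJ)/def2-SVP in the gas phase, and going from electronic energy to free energy (low modes after Grimme, 1 M) at B3LYP-D3(BJ)/def2-SVP in the gas phase raises the barrier, counted from the separated molecules, by 10.3 kcal/mol.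

What happens when the geometries are kept and only the level of theory is varied? The barrier in electronic energy above the separated molecules in the gas phase, always with the saddle point and the minima on both sides as optimised at B3LYP-D3(BJ)/def2-SVP, comes to 4.7 kcal/mol at B3LYP-D3(BJ)/def2-SVP, 18.4 kcal/mol at M06-2X/6-311+G(d,p), 18.6 kcal/mol at M06-2X/6-31G(d), 14.3 kcal/mol at ωB97X-D/6-311+G(d,p) and 17.1 kcal/mol at ωB97M-V/def2-TZVP. Set against the level of the geometries, in electronic energy in the gas phase, the change from B3LYP-D3(BJ)/def2-SVP to M06-2X/6-311+G(d,p)//B3LYP-D3(BJ)/def2-SVP raises the barrier, counted from the separated molecules, by 13.7 kcal/mol. In a second comparison, in electronic energy in the gas phase, the change from B3LYP-D3(BJ)/def2-SVP to M06-2X/6-31G(d)//B3LYP-D3(BJ)/def2-SVP raises the barrier, counted from the separated molecules, by 13.9 kcal/mol. In a third, in electronic energy in the gas phase, the change from B3LYP-D3(BJ)/def2-SVP to ωB97X-D/6-311+G(d,p)//B3LYP-D3(BJ)/def2-SVP raises the barrier, counted from the separated molecules, by 9.6 kcal/mol.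

Where does the step lead? The path shows a -44.8 kcal/mol reaction energy in electronic energy between the minima at the two ends of the path at B3LYP-D3(BJ)/def2-SVP in the gas phase. The step has a -52.9 kcal/mol reaction energy in electronic energy between the minima at the two ends of the path at ωB97M-V/def2-TZVP//B3LYP-D3(BJ)/def2-SVP in the gas phase.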